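How high is the barrier of this step, if one saddle point can be quoted as several numbers?

Start with the drawing: `N#C[C:9]([CH:4]=[CH2:6])=[CH2:1].O=[N+]([O-])[C:7]#[C:3]C(F)(F)F>>N#C[C:9]1=[CH:4][CH2:6][C:3](C(F)(F)F)=[C:7]([N+](=O)[O-])[CH2:1]1`. The nitro group sits on C7 and the trifluoromethyl group on C3, so both groups stand directly on reacting atoms. The cyano group sits on C9, which is bonded to the reacting end C1 and also to C4. C1 and C6 are the two methylene ends.

The step drawn here, read from left to right, is a Diels-Alder reaction with an alkyne as the dienophile.

Two bonds form, C6-C3 and C1-C7, and a six-membered ring closes. C4-C9 rises to a double bond, while C6-C4 and C9-C1 each drop to a single bond and C3-C7 drops from a triple to a double bond.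

From the structures one would expect the nitro and trifluoromethyl groups to activate the alkyne strongly as a dienophile. The forecaster judged that the cyano group deactivated the diene, and that this pairing would be less favourable than one with an electron-rich diene. It reasoned that the orientation drawn would raise the barrier. For the overall change, the forecaster reasoned that pi bonds were traded for sigma bonds, and that an exothermic step would result.

Now a number needs a convention. The setting, unless another is named: electronic energy, ωB97M-V/def2-TZVP//B3LYP-D3(BJ)/def2-SVP, the gas phase, with a barrier measured from the separated molecules.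

The answer to start from is an 11.4 kcal/mol barrier above the separated molecules, in electronic energy at ωB97M-V/def2-TZVP//B3LYP-D3(BJ)/def2-SVP in the gas phase. As to this barrier, the blind forecast of 24.0 kcal/mol for the barrier in electronic energy above the separated molecules at ωB97M-V/def2-TZVP//B3LYP-D3(BJ)/def2-SVP in the gas phase proved 12.6 kcal/mol too high.

Add zero-point energy, and the step has a 12.3 kcal/mol barrier above the separated molecules, in electronic energy with zero-point energy at ωB97M-V/def2-TZVP//B3LYP-D3(BJ)/def2-SVP in the gas phase. Next stands a 12.0 kcal/mol barrier above the separated molecules, in enthalpy at ωB97M-V/def2-TZVP//B3LYP-D3(BJ)/def2-SVP in the gas phase. The move to free energy brings a 25.8 kcal/mol barrier above the separated molecules, in free energy (harmonic, 1 atm) at ωB97M-V/def2-TZVP//B3LYP-D3(BJ)/def2-SVP in the gas phase.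

The treatment of low modes after Grimme gives each vibration an entropy between that of a harmonic oscillator and that of a free rotor, closer to the rotor the softer the vibration, while zero-point energy and enthalpy stay harmonic.

That treatment gives a 26.5 kcal/mol barrier above the separated molecules, in free energy (low modes after Grimme, 1 atm) at ωB97M-V/def2-TZVP//B3LYP-D3(BJ)/def2-SVP in the gas phase. With the standard state changed, the harmonic treatment gives a 23.9 kcal/mol barrier above the separated molecules, in free energy (harmonic, 1 M) at ωB97M-V/def2-TZVP//B3LYP-D3(BJ)/def2-SVP in the gas phase. The low-mode treatment then gives a 24.6 kcal/mol barrier above the separated molecules, in free energy (low modes after Grimme, 1 M) at ωB97M-V/def2-TZVP//B3LYP-D3(BJ)/def2-SVP in the gas phase.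

Now hold the geometries still and change the method. One set of structures, the saddle point and the minima on both sides as optimised at B3LYP-D3(BJ)/def2-SVP, gives a barrier in electronic energy above the separated molecules in the gas phase of 5.9 kcal/mol at B3LYP-D3(BJ)/def2-SVP, 13.6 kcal/mol at B3LYP/6-31G(d), 5.1 kcal/mol at B3LYP-D3(BJ)/6-31G(d), 8.8 kcal/mol at B3LYP-D3(BJ)/def2-TZVP and 11.4 kcal/mol at ωB97M-V/def2-TZVP.

Set against the geometry's own level, from B3LYP-D3(BJ)/def2-SVP to B3LYP/6-31G(d)//B3LYP-D3(BJ)/def2-SVP the barrier, counted from the separated molecules, rises by 7.7 kcal/mol; both barriers are in electronic energy in the gas phase. Next, from B3LYP-D3(BJ)/def2-SVP to B3LYP-D3(BJ)/6-31G(d)//B3LYP-D3(BJ)/def2-SVP the barrier, counted from the separated molecules, moves by 0.8 kcal/mol: the two values count as about the same; both barriers are in electronic energy in the gas phase. Finally, from B3LYP-D3(BJ)/def2-SVP to B3LYP-D3(BJ)/def2-TZVP//B3LYP-D3(BJ)/def2-SVP the barrier, counted from the separated molecules, rises by 2.9 kcal/mol; both barriers are in electronic energy in the gas phase.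

That leaves where the step leads. The path ends with a reaction energy that comes to -83.8 kcal/mol between the minima at the two ends of the path, in electronic energy at ωB97M-V/def2-TZVP//B3LYP-D3(BJ)/def2-SVP in the gas phase. Its geometry level has a reaction energy that comes to -83.4 kcal/mol between the minima at the two ends of the path, in electronic energy at B3LYP-D3(BJ)/def2-SVP in the gas phase. The separated molecules give a reaction energy that comes to -85.0 kcal/mol between the separate, relaxed molecules of the two sides, in electronic energy at ωB97M-V/def2-TZVP//B3LYP-D3(BJ)/def2-SVP in the gas phase. The blind forecast of -46.0 kcal/mol for the reaction energy in electronic energy between the separate, relaxed molecules of the two sides at ωB97M-V/def2-TZVP//B3LYP-D3(BJ)/def2-SVP in the gas phase proved 39.0 kcal/mol too high.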